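`c1(ccc(c(NC(=O)c2ccc(OC)cc2)[c:1]1)NC(=O)c1ccc(cc1)C(C)(C)C)OC[CH:2]=[CH2:6]`

Look at two bonds, C2-C1 and C6-C2, in the step in front of you: `c1(ccc(c(NC(=O)c2ccc(OC)cc2)[c:1]1)NC(=O)c1ccc(cc1)C(C)(C)C)OC[CH:2]=[CH2:6]>>c1cc(ccc1OC)C(Nc1[c:1]2[C@@H:2]([CH2:6])COc2ccc1NC(=O)c1ccc(C(C)(C)C)cc1)=O`. C2-C1 is the new bond, and you make it between the aryl carbon C1, which carries the unpaired electron, and the inner alkene carbon C2. C6-C2 turns into a single bond, and C6 becomes a methylene end with the unpaired electron on it. No bond breaks outright as drawn. What happens here is an attack of an aryl radical on an allyl group that closes a five-membered ring.

What sits around the reacting atoms? C1 has two ring neighbours: one bears the ether oxygen of the allyl group, the other bears the nitrogen of the amide made from the methoxybenzoyl group. The next ring carbon along carries a second amide, this one with a tert-butyl group on its benzoyl ring. C2 is tied to the ether oxygen through one methylene group.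

The drawing leaves two questions open. How close do C1 and C2 come at the top of the barrier, and how much has C6-C2 stretched there? The calculation places C2-C1 at 2.36 Å in the transition structure, alongside C6-C2 at 1.34 Å in the transition structure. For comparison, take C6-C2 at 1.32 Å at the start of the path. Then take C6-C2 at 1.48 Å at the product end of the path, beside C2-C1 of length 1.52 Å at the path's end.

Now for the energies: barriers start from the minimum at the start of the path, in gas-phase free energy (1 atm, 298 K, Grimme's treatment of low modes). The source of both geometries and energies is a neural network potential named OrbMol v2. How high is the climb? You are looking at a 1.8 kcal/mol barrier. And where does the step come out? The computation shows a -34.7 kcal/mol reaction energy between the minima at either end. The path was traced from a single initial conformer. The potential imitates ωB97M-V with def2-TZVPD.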